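`N#Cc1cccc([C:5](=[CH:1]/[CH:2]=[CH2:11])/[CH:3]=[CH:9]\[CH3:7])c1`

Take the bonds you have to deal with, H7-C11 to make and H7-C7 to break, and read them off the reaction as drawn: `N#Cc1cccc([C:5](=[CH:1]/[CH:2]=[CH2:11])/[CH:3]=[CH:9]\[CH3:7])c1>>N#Cc1cccc([C:5](/[CH:1]=[CH:2]\[CH3:11])=[CH:3]/[CH:9]=[CH2:7])c1`. As drawn, from left to right, this step is a [1,7]-sigmatropic hydrogen shift.

What is the molecule on the left? Its backbone is an open chain of seven carbons, running C7, C9, C3, C5, C1, C2, C11. Three double bonds lie along that chain, C9-C3, C5-C1 and C2-C11, with a single bond between each neighbouring pair, so you are looking at a conjugated triene. What sits on it? C5, the middle atom of the chain, carries a benzene ring with a cyano group meta to the point of attachment, and C5 has no hydrogen of its own. C1, C2, C3 and C9 each bear one hydrogen.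

Now look at the two ends of the chain, the atoms that exchange the hydrogen. C7 is a methyl carbon, and H7 is one of its three hydrogens. C11 is a methylene end with two hydrogens and a double bond to C2. Neither end carries any group beyond hydrogen: the ring stands on C5, three bonds along the chain from each of them. No bond of the ring or of the cyano group changes.

And on the right? The former H7 stands on C11, now a methyl carbon, and C7 is a methylene end with two hydrogens. The new double bonds are C7-C9, C3-C5 and C1-C2, while C9-C3, C5-C1 and C2-C11 each drop to a single bond. Without the labels, left and right are one and the same structure: the named atoms have traded roles.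

Both barriers are electronic energies in the gas phase, counted from the reactant at its lowest located minimum, on geometries from B3LYP-D3(BJ)/def2-SVP. The barrier of this step: 20.8 kcal/mol at B3LYP-D3(BJ)/def2-SVP; 27.2 kcal/mol at ωB97M-V/def2-TZVP; the move, +6.4 kcal/mol. In its class, 210 steps computed alike, the same change comes to +6.5 kcal/mol in the median and to between +5.6 kcal/mol and +7.4 kcal/mol in eight of ten: this step lies inside that span. In eight of ten or more of these steps the class's median, added to the barrier at B3LYP-D3(BJ)/def2-SVP, gave the barrier at ωB97M-V/def2-TZVP to within 0.9 kcal/mol: on a next step of the class computed alike allow for that much. For this step the sum is 27.3 kcal/mol and the barrier at ωB97M-V/def2-TZVP 27.2 kcal/mol: 0.1 kcal/mol apart, within the allowance; without the median added the miss is 6.4 kcal/mol; this step is one of the 210 steps counted.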